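The ring of atoms in which the bonds change has five members, and the reaction as drawn names them: `N#C[C:6]#[N+:8][O-:2].CSC1=CC(=O)[CH:1]=[CH:5]C1=O>>CSC1=CC(=O)[C@@H:1]2[O:2][N:8]=[C:6](C#N)[C@@H:5]2C1=O`. On the left, `N#C[C:6]#[N+:8][O-:2]` is a chain in which C6 is triple-bonded to N8 and N8 is bonded to O2. N8 carries the formal positive charge, O2 carries the formal negative charge, and a cyano group stands on C6. The partner `CSC1=CC(=O)[CH:1]=[CH:5]C1=O` is a six-membered ring with two carbonyl groups and a methylthio group. C1 and C5 are joined by a double bond, each bears one hydrogen, and each is bonded to a carbonyl carbon. These two carbons differ in their surroundings: the carbonyl carbon on C5 is also bonded to the ring carbon that bears the methylthio group, whereas the carbonyl carbon on C1 has a ring carbon with one hydrogen as its other neighbour.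

The right-hand side, `CSC1=CC(=O)[C@@H:1]2[O:2][N:8]=[C:6](C#N)[C@@H:5]2C1=O`, carries no formal charges. Two bonds form, C6-C5 and O2-C1, so C6, N8, O2, C1 and C5 close into a new ring that shares C1-C5 with the old one. In the same step C5-C1 drops to a single bond, and C6-N8, drawn triple on the left, is drawn double on the right. The cyano group stays on C6, and C1 and C5 each keep their hydrogen.

The step drawn here, read from left to right, is a 1,3-dipolar cycloaddition of a nitrile oxide to an alkene. Along the path the bonds change in one stage.

Two conventions apply from here on: unless something else is named, an energy here is an electronic energy at B3LYP-D3(BJ)/def2-SVP in the gas phase and a barrier is counted from the complex of the two partners, and the bond orders are of Wiberg's kind, in the IAO basis. The pairs to watch on the path are C6 with C5 and O2 with C1: the point at 1% of the stretch of the path in which the bonds change has an electronic energy at B3LYP-D3(BJ)/def2-SVP in the gas phase of 8.5 kcal/mol above the complex of the two partners, with 2.59 Å for C6-C5 (bond order 0.05), 2.57 Å for O2-C1 (0.05).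

Where does the transition state lie? 34% of the stretch of the path in which the bonds change lies before the transition state. Judged by how far the bond changes have come at the transition state, 28% on average (under 40% early, over 60% late), the transition state is early; the per cent of the stretch says where it lies on the way, which is another measure.

How high does it stand? The calculation gives a barrier of 15.3 kcal/mol in electronic energy above the complex of the two partners at B3LYP-D3(BJ)/def2-SVP in the gas phase. Beside it stands a barrier of 16.7 kcal/mol in electronic energy above the complex of the two partners at ωB97M-V/def2-TZVP//B3LYP-D3(BJ)/def2-SVP in the gas phase.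

Beyond the transition state, the same four atoms, C6, C5, O2 and C1, are the ones to read again: the point at 76% of the stretch of the path in which the bonds change has an electronic energy at B3LYP-D3(BJ)/def2-SVP in the gas phase of 5.7 kcal/mol below the complex of the two partners, with 1.67 Å for C6-C5 (bond order 0.84), 1.92 Å for O2-C1 (0.62).

From the point at 76% of that stretch the energy has 19.5 kcal/mol yet to fall to the minimum at the product end of the path. The step as drawn has a reaction energy of -25.2 kcal/mol in electronic energy between the minima at the two ends of the path at B3LYP-D3(BJ)/def2-SVP in the gas phase. This step's reaction energy is better taken from ωB97M-V/def2-TZVP, which on the same geometries gives -37.3 kcal/mol.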